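In the step `CCC(=O)/[CH:6]=[CH:8]/[CH:2]=[CH:7]/COC[CH:3]=[CH2:5]>>CCC(=O)[C@H:6]1[CH2:5][C@H:3]2COC[C@H:7]2[CH:2]=[CH:8]1`, a propanoyl group sits on C6, one end of a conjugated four-carbon chain that runs C6, C8, C2, C7. The ketone carbonyl is thus bonded directly to a reacting atom. C8 and C2, the inner carbons of that chain, each carry one hydrogen and no further group. At the other end, C7 bears a methylene group, and this methylene is tied through an ether oxygen to a second methylene on C3. C3 is the inner carbon of a vinyl group, and C5 is the terminal methylene carbon of that group, with two hydrogens and no substituent. The link between C7 and C3 therefore counts three atoms: carbon, oxygen, carbon. Both double bonds of the chain are drawn trans. The diene and the alkene belong to one molecule, so the cycloaddition is intramolecular. Two bonds form: C7-C3 joins the two carbons that flank the link, and C6-C5 joins the two remaining ends. C8-C6 and C7-C2 drop to single bonds, C3-C5 drops to a single bond, and C2-C8 rises to a double bond. The product as drawn holds a six-membered carbocycle fused to a five-membered ring that contains the ether oxygen. The propanoyl group stays on C6, which is now a ring carbon, and three ring carbons of the product are drawn as stereocentres. The transition state has the shape cis, with the ketone carbonyl s-cis to the C8-C6 double bond. Each number in a solvent rests on single points at the gas-phase geometries, in electronic energy at B3LYP-D3(BJ)/def2-SVP, and is set against the gas phase; the barrier is counted from the minimum at the reactant end of the path; up to 0.5 kcal/mol counts as about the same. For this cycloaddition, the calculation gives a barrier of 17.2 kcal/mol in the gas phase. For acetonitrile, the conductor-like model lowers the barrier by 0.2 kcal/mol; SMD raises it by 0.1 kcal/mol: both count as about the same as in the gas phase. For toluene, the conductor-like model lowers the barrier by 0.1 kcal/mol; SMD raises it by 0.4 kcal/mol: both count as about the same as in the gas phase. Acetonitrile and toluene leave the barrier about where the other does, 0.1 kcal/mol apart, both in the conductor-like model. Charges are IAO charges. The labelled atoms are C6, C8, C2 and C7 of the conjugated chain and C3 and C5 of the vinyl group, and the bonds that change at them are C7-C3 and C6-C5, which form, C8-C6, C7-C2 and C3-C5, which drop to single bonds, and C2-C8, which rises to a double bond. The labelled atoms bear about as much charge, whatever its sign, at the transition state as at the reactant end of the path. In every 100 steps computed alike whose labelled atoms bear about as much charge, signs aside, at the transition state, acetonitrile in the conductor-like model lowers the barrier in 46, raises it in 18 and leaves it about the same in 36: this step belongs to the 36 with about the same barrier; in SMD acetonitrile leaves this step's barrier about the same.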